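Question: how does the hydroxyl bond of ethanol add to dinitrogen in `CC[OH:2].[N:8]#[N:7]>>CC[O:2]/[N:8]=[N:7]\[H]`, what does the saddle point look like, and how high is the barrier?

The drawn structures come first. In `CC[OH:2]` the oxygen O2 carries an ethyl group on one side and the hydrogen H2 on the other. In `[N:8]#[N:7]` the two nitrogen atoms N8 and N7 are bonded to each other alone and bear no substituent. The product `CC[O:2]/[N:8]=[N:7]\[H]` is one molecule, in which O2 is attached to N8 and the former H2 sits on N7. Two bonds form, N7-H2 and O2-N8, and one breaks, O2-H2. Between the nitrogen atoms a triple bond is drawn in the reactant and a double bond in the product. The four reacting atoms make up a ring of four atoms at the transition state.

What would one expect from the structures alone? The forecaster reasoned that dinitrogen is very inert and that its strong triple bond would be traded for weaker bonds in the product. It thought that the tight four-centre arrangement should add to the cost, since the orbitals would overlap poorly and, it mistakenly supposed, the dinitrogen unit would have to bend, though a diatomic unit can only stretch. The ethyl group was expected to matter little for the barrier. For the geometry, the forecaster pictured the hydrogen between its two partners and expected it to be largely handed to N7, so that the hydroxyl bond should have given up much of its bond order. The heavy-atom contact from O2 to N8 was expected to be markedly stretched against its product length. The forecaster concluded that the breaking of O2-H2 would be further along than the forming of O2-N8.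

The saddle point and the energies are the RGD1 data set's: electronic energies at B3LYP-D3/TZVP in the gas phase, each side as the set optimised it, each molecule on its own. The set assigned the saddle point to this reaction with a trained classifier and reports no path followed from it at a DFT level. Bond orders (Wiberg, IAO basis) and IAO charges are ours, at B3LYP-D3(BJ)/def2-SVP on the set's geometries.

The optimised saddle point has 1.12 Å for N7-H2 and 1.94 Å for O2-N8 and 1.62 Å for O2-H2 at the transition state. For the breaking bond, the forecast of 1.40 Å for O2-H2 is 0.22 Å shorter than the calculated value. As to the contact between oxygen and nitrogen, the forecast of 1.80 Å for O2-N8 is 0.14 Å shorter than the calculated value and counts as a hit.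

How far has each bond come? The bond orders answer this: N7-H2 has made 74% of its change in bond order, and at the transition state, O2-H2 and N7-H2 are about equally far along. Comparing the hydroxyl bond with the heavy-atom bond: the blind forecast that O2-H2 would be further along than O2-N8 at the transition state holds: at the transition state, O2-N8 is less advanced than O2-H2; by the shares of their change, 75% for O2-H2 and 52% for O2-N8. The nitrogen pair itself shows a bond order of 2.43 for N8-N7. On where the saddle point lies between the two sides, this is a late transition state.

Now the energies. The calculation finds an 87.3 kcal/mol barrier above the separate reactants. The blind forecast of 85.0 kcal/mol for the barrier lies 2.3 kcal/mol under the calculated value. The comparison of the two sides comes out as a 65.2 kcal/mol reaction energy. For the way back, the loss of dinitrogen from the product, there is a reverse barrier of 22.1 kcal/mol above the product.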